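`CC(=O)[N:7]=[S@@:2](C(C)(C)C)[CH2:9][CH:8]=[CH2:6]`

Before any energy, what does the drawing actually establish? Sulfur S2 in the reactant carries three things: a tert-butyl group, the nitrogen N7, and an allyl chain attached through its methylene carbon C9. N7 is drawn with a double bond to sulfur and carries an acetyl group. Along the chain, C9 is joined to the middle carbon C8, and C8 is joined by a double bond to the terminal methylene carbon C6. In the reactant, N7 and C6 share no bond.

The step as drawn is `CC(=O)[N:7]=[S@@:2](C(C)(C)C)[CH2:9][CH:8]=[CH2:6]>>CC(=O)[N:7]([CH2:6][CH:8]=[CH2:9])[S:2]C(C)(C)C`.

Compare the two sides atom by atom. On the right, N7 holds the acetyl group, the sulfur and the allyl chain, which is now attached through C6. S2 keeps its tert-butyl group. The sulfur-nitrogen bond stays, drawn double on the left and single on the right. So C6-N7 forms and C9-S2 breaks, C6-C8 drops to a single bond, and C8-C9 rises to a double bond.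

The step drawn here, read from left to right, is a [2,3] rearrangement of an allyl sulfilimine to an N-allyl sulfenamide.

All of that is bookkeeping. The drawing gives no height for the saddle point and no energy for the step, so what has to be known next? One thing is the origin of the geometries: the saddle point and the minima on both sides were optimised at B3LYP-D3(BJ)/def2-SVP, and every other level here is a single point on those structures. The open questions are then these. How high is the barrier? And how much does that number depend on the level that is named beside it?

Energies are given in electronic energy at B3LYP-D3(BJ)/def2-SVP in the gas phase, unless something else is named, and a barrier is counted from the reactant at its lowest located minimum.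

Take the shifts one level at a time, beginning with the level that keeps the basis set: in electronic energy in the gas phase, the change from B3LYP-D3(BJ)/def2-SVP to B3LYP/def2-SVP//B3LYP-D3(BJ)/def2-SVP raises the barrier, counted from the reactant at its lowest located minimum, by 1.6 kcal/mol. What happens when the basis set is the part of the name that changes? Here, in electronic energy in the gas phase, the change from B3LYP-D3(BJ)/def2-SVP to B3LYP-D3(BJ)/6-31G(d)//B3LYP-D3(BJ)/def2-SVP moves the barrier, counted from the reactant at its lowest located minimum, by 0.4 kcal/mol, which counts as about the same. Two levels with other names remain. For the first of them, in electronic energy in the gas phase, the change from B3LYP-D3(BJ)/def2-SVP to M06-2X/6-31G(d)//B3LYP-D3(BJ)/def2-SVP raises the barrier, counted from the reactant at its lowest located minimum, by 5.8 kcal/mol. For the second, which brings a basis set of its own, in electronic energy in the gas phase, the change from B3LYP-D3(BJ)/def2-SVP to PBE0-D3(BJ)/def2-TZVP//B3LYP-D3(BJ)/def2-SVP raises the barrier, counted from the reactant at its lowest located minimum, by 7.3 kcal/mol.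

A shift is a difference, and a sceptic also wants the heights themselves. How high does the saddle point stand at each level? The barrier in electronic energy above the reactant at its lowest located minimum in the gas phase, always with the saddle point and the minima on both sides as optimised at B3LYP-D3(BJ)/def2-SVP, comes to 13.3 kcal/mol at B3LYP-D3(BJ)/def2-SVP, 14.9 kcal/mol at B3LYP/def2-SVP, 13.7 kcal/mol at B3LYP-D3(BJ)/6-31G(d), 19.1 kcal/mol at M06-2X/6-31G(d) and 20.6 kcal/mol at PBE0-D3(BJ)/def2-TZVP.

The other end of the path deserves the same check. What energy separates the two sides of the step at each of these levels? The calculation starts from a -27.7 kcal/mol reaction energy in electronic energy between the separate, relaxed molecules of the two sides at B3LYP-D3(BJ)/def2-SVP in the gas phase. Next to it stands a -28.5 kcal/mol reaction energy in electronic energy between the separate, relaxed molecules of the two sides at B3LYP/def2-SVP//B3LYP-D3(BJ)/def2-SVP in the gas phase. The exchange of basis set brings a -25.4 kcal/mol reaction energy in electronic energy between the separate, relaxed molecules of the two sides at B3LYP-D3(BJ)/6-31G(d)//B3LYP-D3(BJ)/def2-SVP in the gas phase. The two remaining entries are a -28.5 kcal/mol reaction energy in electronic energy between the separate, relaxed molecules of the two sides at M06-2X/6-31G(d)//B3LYP-D3(BJ)/def2-SVP in the gas phase and a -19.4 kcal/mol reaction energy in electronic energy between the separate, relaxed molecules of the two sides at PBE0-D3(BJ)/def2-TZVP//B3LYP-D3(BJ)/def2-SVP in the gas phase.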